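How high is the barrier of the step `C(=O)(CSc1n[c:1](cc(n1)OCc1ccc2c(c1)cccn2)[Cl:9])OCC.c1[n-:4]ccc1>>c1cc2cc(ccc2nc1)COc1nc(n[c:1](c1)-[n:4]1cccc1)SCC(OCC)=O.[Cl-:9]`, and how long are C1-N4 and C1-Cl9 at its transition state?

The forecaster could see the structures and the bonds that change, and it could see no number of the calculation. As drawn, the step is an attack of an anionic nucleophile on an aromatic carbon that bears a halogen. The substrate has a six-membered ring with two nitrogens, and that ring bears a chlorine, a sulfur arm ending in an ester group and an ether oxygen. The ring carbon that bears the chlorine is C1, the chlorine is Cl9, and N4 is the nitrogen of the pyrrolide, which carries the negative charge. C1-N4 forms and C1-Cl9 breaks, which leaves chloride as the second product.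

The forecaster reasoned that C1 was activated, since both ring nitrogens could carry the negative charge of addition. It expected the thioether and the ether oxygen to lower that activation slightly by donating electron density. The forecaster mistook pyrrolide, which is a good nucleophile, for a weak one, and judged chloride a very good leaving group. It pictured a single transition state, with any addition intermediate shallow or absent. From its mistaken view of pyrrolide, the forecaster argued that so weak a nucleophile would give a transition state that was not early. In that structure the nitrogen should be largely bonded to C1, and the carbon-chlorine bond should have stretched noticeably as chloride began to leave. The forecaster assumed that the partners held together as ion and dipole would give up part of their stabilization as charge moved into the ring. The forecaster guessed a barrier on that argument and a distance for each of the two bonds.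

The zero is the partners' complex, with gas-phase free energy (Grimme's treatment of low modes, 1 atm and 298 K). Behind the geometries and energies stands a neural network potential named OrbMol v2. The step has a barrier of 6.5 kcal/mol. The blind guess of 13.0 kcal/mol for the barrier came out 6.5 kcal/mol too high. For the whole step the calculation returns a reaction energy that comes to -33.7 kcal/mol between the minima at either end, the products lying together as one complex. Just one starting conformer and arrangement of the partners was followed.

Wiberg bond orders and charges are from GFN2-xTB. The new bond comes next, with C1-N4 of length 1.39 Å in the path's last minimum and a C1-N4 distance of 2.14 Å in the transition structure. The guess of 1.85 Å for C1-N4 was 0.29 Å too short. The two changing bonds show a bond order of 0.32 for C1-N4 and a bond order of 0.93 for C1-Cl9. The bond that breaks has a C1-Cl9 distance of 1.72 Å at the path's start and a C1-Cl9 distance of 1.76 Å at the saddle. The forecast of 2.08 Å for C1-Cl9 ended up 0.32 Å too long. The potential imitates ωB97M-V with def2-TZVPD. The energy of the saddle point was lowered by three tenths of a kcal/mol, to agree with DFT on related steps.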